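`C[C:4]1=[CH:2][C@H:1](Br)[O:6]1`

A methyl group sits on C4, and a bromine atom and a hydrogen sit on C1, in the step `C[C:4]1=[CH:2][C@H:1](Br)[O:6]1>>C[C:4](/[CH:2]=[CH:1]\Br)=[O:6]`. As drawn, from left to right, this step is a four-electron ring opening of a 2H-oxete.

What does the reactant hold as drawn? The oxete is a ring of four atoms, three carbons and one oxygen. O6 links C1 to C4 across the ring, and C2 stands between those two carbons on the other side. C1 is a saturated carbon and the one stereocentre: it bears the bromine and a hydrogen beside its ring bonds to O6 and C2. C2 bears one hydrogen and is joined to C4 by the ring's double bond. C4 bears the methyl group and has no hydrogen of its own.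

Which bonds change between these atoms? O6-C1 breaks, and the ring opens there. O6-C4 rises to a double bond. C2-C1 rises to a double bond. C4-C2 drops to a single bond. No bond forms between atoms that were apart in the oxete.

What is new in the product? It is an open chain, a methyl ketone with a carbonyl group at C4 and O6 as its oxygen. C1 now bears the bromine on a carbon-carbon double bond to C2, and the stereocentre at C1 is gone. As drawn, the bromine and C4 stand cis across that double bond.

On geometries from B3LYP-D3(BJ)/def2-SVP throughout: electronic energies in the gas phase, with barriers from the reactant at its lowest located minimum.

-1.2 kcal/mol: by so much this step's barrier moves from B3LYP-D3(BJ)/def2-SVP, 31.2 kcal/mol, to B3LYP-D3(BJ)/def2-TZVP, 30.0 kcal/mol. Among the 206 steps of its class computed alike the median move is -1.8 kcal/mol; between -2.4 kcal/mol and -1.3 kcal/mol lie eight of ten: this step lies over the upper end of that span. In eight of ten or more of these steps the class's median, added to the barrier at B3LYP-D3(BJ)/def2-SVP, gave the barrier at B3LYP-D3(BJ)/def2-TZVP to within 0.6 kcal/mol: on a next step of the class computed alike allow for that much. This step's own sum, 29.4 kcal/mol, misses its barrier at B3LYP-D3(BJ)/def2-TZVP by 0.6 kcal/mol: within the allowance.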